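Looking at `C[C:2](C)=[C:8]=O.c1coc([C:7]#[CH:5])c1>>C[C:2]1(C)[C:8](=O)[C:7](c2ccco2)=[CH:5]1`, which bonds between the labelled atoms have to be made, and which have to change?

As drawn, from left to right, this step is a [2+2] cycloaddition of a ketene with an alkyne to a cyclobutenone.

Two bonds have to be made, C2-C5 and C8-C7, and none has to break outright. C2-C8 and C7-C5 stay in place, and what changes there is their bond order. Let us read each molecule from its drawing, one at a time.

The ketene is `C[C:2](C)=[C:8]=O`. Its backbone runs from C2 through C8 to oxygen. C2 carries two methyl groups and is double-bonded to C8, and C8 is double-bonded to oxygen as well. Neither of these two carbons bears a hydrogen.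

The alkyne is `c1coc([C:7]#[CH:5])c1`. C7 and C5 are joined by a triple bond. C5 is the terminal carbon and carries one hydrogen. C7 carries a furan ring, attached through the ring carbon next to the ring oxygen. None of the bonds of that five-membered ring changes in this step.

Now pair up the ends. C2 bonds to C5, the carbon with the hydrogen, and C8 bonds to C7, the carbon with the furan ring. Then C2-C8 drops to a single bond, and C7-C5 drops to a double bond.

New in `C[C:2]1(C)[C:8](=O)[C:7](c2ccco2)=[CH:5]1` is the four-membered ring of C2, C8, C7 and C5. C2 now bears its two methyl groups and two ring bonds, C8 is a ketone carbon between two ring carbons, and the ring double bond C7-C5 has the furan ring on C7 and the hydrogen on C5.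

The geometries come from B3LYP-D3(BJ)/def2-SVP; the barriers, electronic energies in the gas phase, count from the separated molecules. This step's barrier is 29.7 kcal/mol at B3LYP/def2-SVP and 23.0 kcal/mol at B3LYP-D3(BJ)/def2-SVP: it moves by -6.7 kcal/mol. Over 33 steps of the class, computed alike, that change has a median of -6.1 kcal/mol; its middle eight tenths run from -8.1 kcal/mol to -4.7 kcal/mol: this step lies inside that span. Add the class's median to a barrier at B3LYP/def2-SVP: in eight of ten or more of these steps the sum lay within 2.0 kcal/mol of the barrier at B3LYP-D3(BJ)/def2-SVP; on a next step of the class allow for as much. This step's own sum, 23.6 kcal/mol, misses its barrier at B3LYP-D3(BJ)/def2-SVP by 0.6 kcal/mol: within the allowance; taken as it is, the barrier at B3LYP/def2-SVP misses that at B3LYP-D3(BJ)/def2-SVP by 6.7 kcal/mol; this step is itself among the 33 steps counted.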